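`C[SiH:6](C)[CH2:4]/[CH:2]=[CH:9]/C(=O)C(F)(F)F>>C[SiH:6](C)[C@H:9](C(=O)C(F)(F)F)[CH:2]=[CH2:4]`

`CC(C)C/[CH:9]=[CH:2]/[CH2:4][SiH:6](C)C>>CC(C)C[C@H:9]([CH:2]=[CH2:4])[SiH:6](C)C`

The two reactions drawn here belong to one class: read from left to right, each is a 1,3-silyl shift of an allylsilane.

Same in both: a dimethylsilyl group, with silicon Si6 carrying two methyl groups and one hydrogen, is attached to the methylene carbon C4 of an allyl unit. That unit runs from C4 through C2 to C9, and the double bond between C2 and C9 is drawn trans. The bond changes are also shared: Si6-C9 forms and Si6-C4 breaks, while C2-C9 drops to a single bond and C4-C2 rises to a double bond. Silicon ends up at the opposite end of the three-carbon unit.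

One group differs, and it stands on C9. In the trifluoroacetyl member, C9 is bonded to a carbonyl carbon that also holds a trifluoromethyl group. In the isobutyl member, C9 is bonded to a methylene carbon, and the next carbon along holds two methyl groups. In both members the varied group is directly attached to an atom of the new bond to silicon.

Each product has a vinyl group made of C2 and C4, with C4 as its terminal methylene. C9 is a stereocentre there, bearing hydrogen, the vinyl group, the dimethylsilyl group and the varied group.

No lower barrier is named where the two lie within 1.0 kcal/mol; either member's barrier starts from the reactant at its lowest located minimum; the energies in both media rest on the geometries optimised in the gas phase; the numbers compared are electronic energies at B3LYP-D3(BJ)/def2-SVP.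

In the gas phase, the trifluoroacetyl member has a barrier of 39.3 kcal/mol and the isobutyl member one of 51.3 kcal/mol: the two lie 12.0 kcal/mol apart, and the trifluoroacetyl member has the lower barrier.

For the trifluoroacetyl member the barrier in a conductor-like polarizable continuum model of acetonitrile is 36.3 kcal/mol, for the isobutyl member it is 50.7 kcal/mol, a gap of 14.4 kcal/mol with the trifluoroacetyl member as the lower.

The barriers move by -3.0 kcal/mol for the trifluoroacetyl member and by -0.6 kcal/mol for the isobutyl member between the gas phase and the conductor-like model of acetonitrile; with its sign, as the isobutyl member's barrier less the trifluoroacetyl member's, the gap reads +12.0 kcal/mol and then +14.4 kcal/mol: a move of 2.4 kcal/mol.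

Over 245 counted pairs, made of 186 reactions of this class, a barrier's move has a median size of 1.1 kcal/mol, a gap's move one of 0.3 kcal/mol, and eight of ten gaps move by no more than 0.9 kcal/mol; of the 158 pairs whose gap is called in the gas phase, the order in the conductor-like model of acetonitrile is the same in 152, the reverse in none and too close to call in 6; the count takes in this pair too.

If a further pair of this class is in question, the gap in the gas phase stands for the gap in the conductor-like model of acetonitrile, give or take 0.9 kcal/mol in eight cases of ten; a single barrier is another matter: its median move, 1.1 kcal/mol, is at least twice the gap's, 0.3 kcal/mol; what is counted is what the change of medium does to a pair's gap, not the error of the continuum model.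

Here the gap moves by 2.4 kcal/mol, which is beyond the allowance of 0.9 kcal/mol; the trifluoroacetyl member has the lower barrier in the gas phase and in the conductor-like model of acetonitrile alike: the order holds.

How often such an estimate holds was counted on some computed cases of the class; for further cases it may hold less often.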